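`CN(C)[C:4](=[CH2:2])[CH2:8][S@@:9](C)=[O:1]`

Let us start with what the drawing gives us. C4 carries a dimethylamino group and sits in the middle of the three-carbon chain C2, C4, C8. C2 is a bare methylene end, drawn double to C4. C8 is a methylene joined to S9, and S9 bears a methyl group and the oxygen O1. Here is the step we want to think through: `CN(C)[C:4](=[CH2:2])[CH2:8][S@@:9](C)=[O:1]>>CN(C)[C:4]([CH2:2][O:1][S:9]C)=[CH2:8]`.

As drawn, from left to right, this step is a [2,3]-sigmatropic rearrangement of an allylic sulfoxide or selenoxide (the Mislow-Evans type).

On the board, C2-O1 forms and C8-S9 breaks. C4-C8 rises to a double bond, while C2-C4 and S9-O1 each drop to a single bond. The reacting atoms form a ring of five atoms at the transition state.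

The forecaster reasoned that the allyl fragment would take on partial positive character at the transition state, while the oxygen would carry partial negative charge. It reasoned that a nitrogen lone pair conjugated into the allyl system would stabilize that polarization, but this is probably mistaken, as the nitrogen sits on the middle carbon C4, where an allyl cation's empty orbital has a node. On the forecaster's premise, the barrier should lie somewhat below that of an unsubstituted allyl sulfoxide. The forecaster judged that trading a sulfur-oxygen bond of considerable double-bond character and a carbon-sulfur bond for a carbon-oxygen single bond and a weaker sulfur-oxygen single bond would cost energy. It assumed that conjugation with nitrogen would be roughly conserved between the two ends. The step should then be mildly uphill.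

Now for the calculation: what follows is electronic energy at ωB97M-V/def2-TZVP on geometries from B3LYP-D3(BJ)/def2-SVP in the gas phase, with each barrier counted from the reactant at its lowest located minimum, wherever nothing else is named. The calculation gives a barrier of 33.9 kcal/mol in electronic energy above the reactant at its lowest located minimum at ωB97M-V/def2-TZVP//B3LYP-D3(BJ)/def2-SVP in the gas phase. The blind forecast of 19.0 kcal/mol for the barrier in electronic energy above the reactant at its lowest located minimum at ωB97M-V/def2-TZVP//B3LYP-D3(BJ)/def2-SVP in the gas phase turned out 14.9 kcal/mol too low.

Let us walk through the kinds of energy. Zero-point energy is the vibrational energy that a molecule keeps even in its lowest vibrational state. With that term included, we arrive at a barrier of 32.7 kcal/mol in electronic energy with zero-point energy above the reactant at its lowest located minimum at ωB97M-V/def2-TZVP//B3LYP-D3(BJ)/def2-SVP in the gas phase. Enthalpy brings us to a barrier of 32.5 kcal/mol in enthalpy above the reactant at its lowest located minimum at ωB97M-V/def2-TZVP//B3LYP-D3(BJ)/def2-SVP in the gas phase. Free energy comes next, with a barrier of 33.2 kcal/mol in free energy (harmonic, 1 atm) above the reactant at its lowest located minimum at ωB97M-V/def2-TZVP//B3LYP-D3(BJ)/def2-SVP in the gas phase. Giving the low modes their own treatment, we have a barrier of 32.9 kcal/mol in free energy (low modes after Grimme, 1 atm) above the reactant at its lowest located minimum at ωB97M-V/def2-TZVP//B3LYP-D3(BJ)/def2-SVP in the gas phase. The standard state is the last thing we vary, and here we write down a barrier of 33.2 kcal/mol in free energy (harmonic, 1 M) above the reactant at its lowest located minimum at ωB97M-V/def2-TZVP//B3LYP-D3(BJ)/def2-SVP in the gas phase and a barrier of 32.9 kcal/mol in free energy (low modes after Grimme, 1 M) above the reactant at its lowest located minimum at ωB97M-V/def2-TZVP//B3LYP-D3(BJ)/def2-SVP in the gas phase.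

Next we keep the structures and swap the method. Level after level on the same structures (the saddle point and the minima on both sides, from B3LYP-D3(BJ)/def2-SVP), the barrier in electronic energy above the reactant at its lowest located minimum in the gas phase reads 18.6 kcal/mol at B3LYP-D3(BJ)/def2-SVP, 20.9 kcal/mol at B3LYP-D3(BJ)/6-31G(d), 27.9 kcal/mol at M06-2X/6-31G(d) and 33.9 kcal/mol at ωB97M-V/def2-TZVP. In electronic energy in the gas phase, the change from B3LYP-D3(BJ)/def2-SVP to B3LYP-D3(BJ)/6-31G(d)//B3LYP-D3(BJ)/def2-SVP raises the barrier, counted from the reactant at its lowest located minimum, by 2.3 kcal/mol. In electronic energy in the gas phase, the change from B3LYP-D3(BJ)/def2-SVP to M06-2X/6-31G(d)//B3LYP-D3(BJ)/def2-SVP raises the barrier, counted from the reactant at its lowest located minimum, by 9.3 kcal/mol.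

The continuum solvent models come last on our board. Going from the gas phase to a conductor-like polarizable continuum model of toluene at B3LYP-D3(BJ)/def2-SVP, in electronic energy, raises the barrier, counted from the reactant at its lowest located minimum, by 1.7 kcal/mol, and going from the gas phase to the SMD (solvation model based on density) continuum model of toluene at B3LYP-D3(BJ)/def2-SVP, in electronic energy, raises the barrier, counted from the reactant at its lowest located minimum, by 1.2 kcal/mol. Going from the gas phase to a conductor-like polarizable continuum model of acetonitrile at B3LYP-D3(BJ)/def2-SVP, in electronic energy, raises the barrier, counted from the reactant at its lowest located minimum, by 3.0 kcal/mol, and going from the gas phase to the SMD (solvation model based on density) continuum model of acetonitrile at B3LYP-D3(BJ)/def2-SVP, in electronic energy, raises the barrier, counted from the reactant at its lowest located minimum, by 2.4 kcal/mol.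

Where does the step lead? We find a -11.8 kcal/mol reaction energy in electronic energy between the minima at the two ends of the path at B3LYP-D3(BJ)/def2-SVP in the gas phase. We also have a 0.2 kcal/mol reaction energy in electronic energy between the minima at the two ends of the path at ωB97M-V/def2-TZVP//B3LYP-D3(BJ)/def2-SVP in the gas phase. The step carries a 2.3 kcal/mol reaction energy in electronic energy between the reactant and the product, each at its lowest located minimum at ωB97M-V/def2-TZVP//B3LYP-D3(BJ)/def2-SVP in the gas phase. The blind forecast of 5.0 kcal/mol for the reaction energy in electronic energy between the reactant and the product, each at its lowest located minimum at ωB97M-V/def2-TZVP//B3LYP-D3(BJ)/def2-SVP in the gas phase turned out 2.7 kcal/mol too high.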